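The forecaster pictured an oxygen bridge spanning two bridgehead carbons, with an unsubstituted alkene on one side and an alkene bearing two trifluoromethyl groups on the other. The step, with its reacting atoms labelled, is `Fc1cc(F)cc([C@:9]23O[C@H:2]([CH:6]=[CH:5]2)[C:4](C(F)(F)F)=[C:3]3C(F)(F)F)c1>>Fc1cc(F)cc(-[c:9]2o[cH:2][c:4](C(F)(F)F)[c:3]2C(F)(F)F)c1.[CH:5]#[CH:6]`. The step drawn here, read from left to right, is a retro-Diels-Alder loss of an alkyne from a 7-oxanorbornadiene to a furan.

What do the structures show? The oxygen joins C2 and C9. C9 carries the difluorophenyl ring and is bonded to C3 and C5, while C2 carries a hydrogen and is bonded to C4 and C6. C3 and C4 each bear a trifluoromethyl group and share the double bond on their side, and C5 and C6 share the other double bond. The bonds that break are C9-C5 and C2-C6. C5 and C6 leave as the alkyne, and the remaining carbons and the oxygen make up the furan ring.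

What should the barrier be? The forecaster reasoned that the furan would form with a large driving force. It expected that driving force to pull the barrier down.

How far should the two bonds stretch? The forecaster argued that a symmetric alkyne and two bridgehead carbons on one oxygen should give a close to synchronous transition state. It expected one difference, coming from the difluorophenyl group on C9. That group should stabilise partial radical or cationic character at C9 as C9-C5 loosens. C9-C5 should then be stretched slightly further than C2-C6.

Where on the path should the saddle point lie? The forecaster expected both bonds to be stretched well beyond a single bond yet short of separation. The transition state should then sit around the middle of the bond-breaking coordinate, as a central one.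

Now the calculation. The path runs in one stage, and the saddle point has a single imaginary frequency of 569i cm-1. C9-C5 makes up 42% of the stretching of the two breaking bonds in the imaginary mode, and C2-C6 makes up 58% of the stretching of the two breaking bonds in the imaginary mode.

What becomes of the two lengths? The bridged reactant starts from C9-C5 measuring 1.55 Å at the reactant end of the path and C2-C6 measuring 1.55 Å. The optimised structure then has C9-C5 measuring 2.20 Å at the transition state. The forecast of 2.28 Å for C9-C5 was 0.08 Å too long, which counts as a hit. The other breaking bond shows C2-C6 measuring 2.06 Å. The forecast of 2.20 Å for C2-C6 was 0.14 Å too long, which counts as a hit. C9-C5 at the transition state, 2.20 Å, is longer than C2-C6, 2.06 Å.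

How far has each bond come, and what of the ring around them? By bond order is meant the Wiberg bond order in the IAO basis, by charge the IAO charge, at B3LYP-D3(BJ)/def2-SVP. The two breaking bonds show a bond order of 0.36 for C9-C5 at the transition state and a bond order of 0.43 for C2-C6. Along the ring, the calculation has a bond order of 1.24 for C9-C3, a bond order of 1.25 for C4-C2 and a bond order of 1.49 for C3-C4. The departing pair of carbons has a bond order of 2.47 for C6-C5. C9-C5 stands at 62% of its change in bond order, and C2-C6 stands at 55% of its change in bond order. On average the two breaking bonds stand at 59% of their change in bond order, with a synchronicity of 0.94 at the transition state. The blind forecast that the transition state would be central holds: this is a central transition state.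

How high is the pass? The level is ωB97M-V/def2-TZVP//B3LYP-D3(BJ)/def2-SVP in the gas phase and the energies are given in electronic energy, unless something else is named; a barrier is counted from the reactant at its lowest located minimum. In the calculation, with the saddle point and the minima on both sides kept as optimised at B3LYP-D3(BJ)/def2-SVP, the barrier in electronic energy above the reactant at its lowest located minimum in the gas phase comes to 34.2 kcal/mol at B3LYP-D3(BJ)/def2-SVP, 35.3 kcal/mol at B3LYP-D3(BJ)/6-31G(d), 38.8 kcal/mol at PBE0-D3(BJ)/def2-TZVP, 41.2 kcal/mol at ωB97X-D/6-311+G(d,p) and 40.0 kcal/mol at ωB97M-V/def2-TZVP. The blind forecast of 28.0 kcal/mol for the barrier in electronic energy above the reactant at its lowest located minimum at ωB97M-V/def2-TZVP//B3LYP-D3(BJ)/def2-SVP in the gas phase was 12.0 kcal/mol too low.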